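Two bonds have to break in `COC(=O)[C:8]1=[CH:3][C@H:6]2C[C@](C)(Br)[C@@H:1]1[O:9][C:7]2=O>>COC(=O)[C:8]1=[CH:1][C@@](C)(Br)C[CH:6]=[CH:3]1.O=[C:7]=[O:9]`, C6-C7 and C1-O9, and double bonds have to be made at C6-C3, C8-C1 and O9-C7. The step drawn here, read from left to right, is a retro-Diels-Alder loss of carbon dioxide from the bicyclic adduct of a 2-pyrone and an alkene. The reactant has two bridgehead carbons, C1 and C6, each bearing one hydrogen and joined by three bridges of two atoms each. One bridge is the double bond between C8 and C3: C8, next to C1, carries the methyl ester group, and C3, next to C6, carries a hydrogen. Another runs from C6 through a methylene carbon to a carbon that bears a methyl group and a bromine atom and is bonded to C1. The third is the lactone unit: O9 is bonded to C1 and to C7, and C7, a carbonyl carbon, is bonded to C6. The two carbon bridges and the bridgeheads make up a six-membered ring, which the lactone unit spans. In the product that ring stands alone: C3-C8 drops to a single bond between two carbon-carbon double bonds, with C1 now bearing its hydrogen, C8 and the carbon with the methyl group and bromine atom, and C6 its hydrogen, C3 and the methylene carbon. C7 and O9, with the carbonyl oxygen, leave as carbon dioxide. Gas phase, electronic energies, barriers from the reactant at its lowest located minimum; the geometries come from B3LYP-D3(BJ)/def2-SVP. From B3LYP-D3(BJ)/def2-SVP to ωB97M-V/def2-TZVP this step's barrier goes from 34.3 kcal/mol to 40.6 kcal/mol: by +6.3 kcal/mol. Of its class 244 steps are computed alike: for them that move has a median of +6.9 kcal/mol, and eight of ten lie between +6.3 kcal/mol and +7.3 kcal/mol: this step lies at the lower edge of that span. Take the barrier at B3LYP-D3(BJ)/def2-SVP of a next step computed alike and add the median of its class; the barrier at ωB97M-V/def2-TZVP should lie within 0.6 kcal/mol of that: the sum lay that near in eight of ten or more of the steps counted. Left as it stands, this step's 34.3 kcal/mol at B3LYP-D3(BJ)/def2-SVP lies 6.3 kcal/mol from its barrier at ωB97M-V/def2-TZVP; with the median added the sum reads 41.2 kcal/mol and misses by 0.6 kcal/mol: within the allowance. This step is one of the 244 steps counted.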